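`[H]/N=[C:5]1\[N:6](N)[NH:4][C:8](C)(C)[CH2:2]1`

Two ring bonds have to go: C8-C2 breaks and N6-C5 breaks. The reactant `[H]/N=[C:5]1\[N:6](N)[NH:4][C:8](C)(C)[CH2:2]1` is a five-membered ring made of C5, N6, N4, C8 and C2. Cutting these two bonds splits the ring into a three-atom piece, C8, N4 and N6, and a two-atom piece, C2 and C5.

What sits on the reacting atoms? C8 carries two methyl groups. N6 carries an amino group outside the ring, and N4 carries one hydrogen. C5 bears the imine nitrogen outside the ring, and C2 is a methylene group.

What do the fragments look like as drawn? One product is `C[C-:8](C)/[NH+:4]=[N:6]/N`, with a formal negative charge on C8 and a formal positive charge on N4. The other is `N=[C:5]=[CH2:2]`, in which C5 holds two double bonds. Between the drawings, C2-C5 rises to a double bond, and N6-N4 rises to a double bond.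

How far apart are the separating atoms at the saddle point? The reacting atoms form a ring of five atoms there, and the calculation gives lengths of 2.38 Å for C8-C2 and 2.28 Å for N6-C5 at the transition state.

How much bonding remains in the two breaking bonds? A word on the measures comes in here: charges are IAO charges and bond orders are Wiberg bond orders in the IAO basis, at B3LYP-D3(BJ)/def2-SVP on the data set's geometries. The calculation finds that the bond order of C8-C2 at the transition state, 0.29, and that of N6-C5, 0.26, are about the same. On how far the change has come: on average the two breaking bonds stand at 74% of their change in bond order at the transition state.

What of the bonds that stay? The calculation gives C2-C5 with a bond order of 1.51 and N6-N4 with a bond order of 1.16. The drawings keep C8-N4 single on both sides, and here the calculation gives C8-N4 with a bond order of 1.34.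

Do the changes keep an even measure across the five bonds? The calculation gives a synchronicity of 0.96 at the transition state.

Which side does the saddle point look like? By these bond orders, this is a late transition state.

How is charge spread over the atoms that part? The calculation gives C8 with a charge of 0.12 e at the transition state and C2 with a charge of -0.46 e. Across the other breaking bond it gives C5 with a charge of 0.20 e and N6 with a charge of -0.26 e.

How high is the climb? On the energies: unless something else is named, an energy here is an electronic energy at B3LYP-D3/TZVP in the gas phase, and a barrier is counted from the reactant as the data set optimised it on its own. The RGD1 data set gives the energies, at B3LYP-D3/TZVP; ours, on the set's geometries, are the bond orders and charges, at B3LYP-D3(BJ)/def2-SVP; the set assigned the saddle point to this reaction with a trained classifier, and it reports no path followed from it at a DFT level. The calculation gives a barrier of 66.2 kcal/mol in electronic energy at B3LYP-D3/TZVP in the gas phase (above the reactant as the data set optimised it on its own).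

How do the two sides compare? The calculation gives a reaction energy of 60.2 kcal/mol in electronic energy at B3LYP-D3/TZVP in the gas phase (between the molecules of the two sides, each as the data set optimised it on its own).

What does the way back cost, with the two fragments closing the ring again? The calculation gives a reverse barrier of 5.9 kcal/mol in electronic energy at B3LYP-D3/TZVP in the gas phase (above the separate products, each as the data set optimised it on its own).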